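The starting molecule is a short carbon chain with two neighbouring carbons that matter: one carries a methyl group, a hydroxyl group and an N-methylhydroxylamino group, the next carries a methyl group, a hydrogen and a hydroxyl group. In the product the nitrogen group and that hydroxyl group have swapped carbons.

`C[N:3](O)[C@@:1](C)(O)[C@@H:9](C)[OH:2]>>C[N:3](O)[C@@H:9](C)[C:1](C)(O)[OH:2]`

C9-N3 and C1-O2 form, C9-O2 and C1-N3 break, and the reacting atoms make a ring of four atoms at the transition state.

Reactant end of the path, transition state, product end: in that order, the Wiberg orders (IAO basis, at B3LYP-D3(BJ)/def2-SVP) of the bonds that change: C9-N3 0.01, 0.29, 0.99; C1-O2 0.03, 0.27, 0.94; C9-O2 0.98, 0.46, 0.01; C1-N3 0.95, 0.12, 0.03.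

C1-N3 joins the nitrogen of the hydroxylamino group to the carbon that already holds a hydroxyl group, and C1-O2 is the new link from that same carbon to the migrating hydroxyl oxygen; among the bonds that form or break the one furthest along at the transition state is C1-N3, which breaks, at 90% of its change in bond order; the one least far along is C1-O2, which forms, at 27%.

Again reactant end, transition state, product end of the path: the labelled atoms' IAO charges, at B3LYP-D3(BJ)/def2-SVP, in e: C9 0.09, 0.07, -0.02; O2 -0.53, -0.64, -0.56; C1 0.30, 0.42, 0.39; N3 -0.12, -0.35, -0.10.

N3 is the nitrogen that bears a methyl group and a hydroxyl group and that travels from one carbon to its neighbour; N3 is more negative at the transition state than at either end of the path: by 0.23 e than at the reactant end, by 0.25 e than at the product end.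

C1 is the carbon that ends as the centre of a geminal diol, with a methyl group beside it; the largest shift toward positive charge among the labelled atoms on the way to the transition state is C1's: 0.12 e.

Summed without regard to sign, the charge on the labelled atoms is larger at the transition state than at either end of the path.

Reactant end of the path, transition state, product end: in that order, the sum of the Wiberg orders of the changing bonds that end at one atom: N3 (C9-N3 and C1-N3): 0.96, 0.41, 1.02, the transition state's the lowest of the three; C1 (C1-O2 and C1-N3): 0.98, 0.39, 0.97, the transition state's the lowest of the three.

Lowest at the transition state, by 0.10 or more against both ends, in 95, neither lowest nor highest by that much in 5, highest in 0: that is how the sum of the orders of an atom's changing bonds stands in every 100 labelled atoms, in the steps computed for this set as this one was, that have two or more such bonds and are more negative at the transition state than at either end of the path; N3 is among the 95 with the lowest sum at the transition state.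

For this swap of the nitrogen group and the hydroxyl group across the bond between the two carbons, the calculation gives a barrier of 87.5 kcal/mol in electronic energy above the minimum at the reactant end of the path at ωB97M-V/def2-TZVP//B3LYP-D3(BJ)/def2-SVP in the gas phase.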